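In `N#Cc1ccc([C@@H:2]2[CH:4]=[CH:9][CH2:8][C:7](=O)[O:5]2)cc1>>N#Cc1ccc(/[CH:2]=[CH:4]/[CH:9]=[CH2:8])cc1.O=[C:7]=[O:5]`, the reacting atom C2 carries a para-cyanophenyl group and one hydrogen, while the reacting atom C7 carries a carbonyl oxygen and stands next to the ring oxygen O5. The step drawn here, read from left to right, is a retro-hetero-Diels-Alder loss of carbon dioxide from a 3,6-dihydro-2-pyranone to a diene. The reactant `N#Cc1ccc([C@@H:2]2[CH:4]=[CH:9][CH2:8][C:7](=O)[O:5]2)cc1` is a six-membered ring that runs from C2 through C4, C9, C8, C7 and O5 back to C2. Its one carbon-carbon double bond joins C4 and C9, each of which carries one hydrogen. C8 is a methylene carbon placed between that double bond and the carbonyl carbon C7. C2 is the one stereocentre of the ring, and it stands between the double bond and O5. Two ring bonds break, C8-C7 and C2-O5. The four carbons C2, C4, C9 and C8 come away as an open chain, the diene `[CH2:8]=[CH:9]/[CH:4]=[CH:2]/c1ccc(C#N)cc1`, and C7 comes away with O5 as carbon dioxide, `O=[C:7]=[O:5]`. In that chain C4-C2 rises to a double bond, C8-C9 rises to a double bond, and C9-C4 drops to a single bond. O5-C7 rises to a double bond, and C7 then bears two carbon-oxygen double bonds. The double bond between C2 and C4 is drawn trans, with the para-cyanophenyl group on C2 opposite C9 on C4. C2 is no stereocentre in the diene, and C8 is a terminal methylene carbon there. One level serves throughout, B3LYP-D3(BJ)/def2-SVP, and the energies are electronic; the geometries are those optimised in the gas phase, and a solvent model enters by single-point energies on them; every barrier is taken from the reactant at its lowest located minimum. From a conductor-like polarizable continuum model of acetonitrile to the SMD (solvation model based on density) continuum model of acetonitrile this step's barrier goes from 28.4 kcal/mol to 29.1 kcal/mol, and the shift is +0.7 kcal/mol. With 493 steps of this class counted, the median shift of the barrier is +0.7 kcal/mol; eight of ten lie between +0.3 kcal/mol and +1.1 kcal/mol; this step, itself counted, lies within that span. As for a further step of this class, its barrier in the conductor-like model of acetonitrile plus 0.7 kcal/mol stands for the one in the SMD model of acetonitrile, plus or minus 0.4 kcal/mol (so far does the span reach from its median); what the margin covers is the shift's spread among the counted steps, not a model's error; the margin of this class is larger than half of its median shift (0.4 kcal/mol against 0.7 kcal/mol): in eight of ten counted steps the barrier shifts the same way, by +0.3 kcal/mol at one end and +1.1 kcal/mol at the other. Put to this step, the rule gives 28.4 kcal/mol plus 0.7 kcal/mol, or 29.1 kcal/mol: to the tenth the barrier computed in the SMD model of acetonitrile; without the 0.7 kcal/mol of the rule the gap is 0.7 kcal/mol. On the same geometries the more reliable ωB97M-V/def2-TZVP puts this step's gas-phase barrier 7.3 kcal/mol higher than B3LYP-D3(BJ)/def2-SVP does.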